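The first thought on seeing the structures is of a ring closing between two small molecules: `c1ccc([N+:3](=[CH2:7])[O-:8])cc1.COB(OC)[C:4]#[CH:1]>>COB(OC)[C:4]1=[CH:1][CH2:7][N:3](c2ccccc2)[O:8]1`.

The step drawn here, read from left to right, is a 1,3-dipolar cycloaddition of a nitrone to an alkyne.

Partner A is `[CH2:7]=[N+:3]([O-:8])c1ccccc1`, which bears N3, C7 and O8, and partner B is `[CH:1]#[C:4]B(OC)OC`, which bears C1 and C4. As drawn, C7 is joined to C1 and O8 to C4, so a ring of five atoms closes through N3. C7-C1 and O8-C4 are the two new bonds. The C1-C4 triple bond drops to a double bond, and C7-N3 drops to a single bond.

How high would the climb be? The forecaster reasoned that the linear alkyne would have to bend on its way into the ring. It thought that this would make the addition somewhat hard. The forecaster argued that the empty orbital on boron should ease the climb relative to a bare alkyne. It guessed a figure for the barrier on these lines.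

How far along would the transition state be? The forecaster reasoned that a strongly exothermic step should reach its transition state early, with both forming bonds long. It expected C7-C1 to be the further advanced because C7 should be a soft and open terminus. It expected O8-C4 to lag because oxygen would be the harder centre and C4 would be harder to reach. It guessed a length for each of the two bonds as well.

Now the calculation, and the height of the climb. What follows is electronic energy at ωB97M-V/def2-TZVP on geometries from B3LYP-D3(BJ)/def2-SVP in the gas phase, with each barrier counted from the complex of the two partners, wherever nothing else is named. The search ends on a saddle point with a single imaginary frequency of 408i cm-1. The climb to it comes out as a barrier that comes to 14.6 kcal/mol above the complex of the two partners, in electronic energy at ωB97M-V/def2-TZVP//B3LYP-D3(BJ)/def2-SVP in the gas phase. The blind forecast of 14.0 kcal/mol for the barrier in electronic energy above the complex of the two partners at ωB97M-V/def2-TZVP//B3LYP-D3(BJ)/def2-SVP in the gas phase proved 0.6 kcal/mol too low, which counts as a hit.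

Where does the path end? Past the saddle point stands a reaction energy of -39.3 kcal/mol between the minima at the two ends of the path, in electronic energy at ωB97M-V/def2-TZVP//B3LYP-D3(BJ)/def2-SVP in the gas phase.

What does it cost to bring the two partners into shape, and what comes back? The bill opens with 10.8 kcal/mol of electronic energy to distort partner A into its transition-state shape at B3LYP-D3(BJ)/def2-SVP in the gas phase. Next on it stands 8.0 kcal/mol of electronic energy to distort partner B into its transition-state shape at B3LYP-D3(BJ)/def2-SVP in the gas phase. Against these stands an electronic interaction energy of -20.6 kcal/mol between the two distorted partners at the transition state at B3LYP-D3(BJ)/def2-SVP in the gas phase.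

Which pair of frontier orbitals faces the other across the smaller gap? The gap from the HOMO of partner B to the LUMO of partner A at B3LYP-D3(BJ)/def2-SVP, 6.1 eV, is larger than the gap from the HOMO of partner A to the LUMO of partner B at B3LYP-D3(BJ)/def2-SVP, 5.7 eV.

What are the lengths of the new bonds at the saddle point? The optimised structure has a C7-C1 distance of 2.04 Å at the transition state. The forecast of 2.20 Å for C7-C1 proved 0.16 Å too long. The second new bond comes with an O8-C4 distance of 2.39 Å. The forecast of 2.38 Å for O8-C4 proved 0.01 Å too short, which counts as a hit. For scale, the finished ring has a C7-C1 distance of 1.50 Å at the product end of the path and an O8-C4 distance of 1.37 Å.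

One question remains: how far have the bonds come at the saddle point? Charges are IAO charges and bond orders are Wiberg bond orders in the IAO basis, at B3LYP-D3(BJ)/def2-SVP. The two new bonds show a C7-C1 bond order of 0.43 at the transition state and an O8-C4 bond order of 0.21. Among the bonds the partners brought with them, the calculation has a C7-N3 bond order of 1.33, a C1-C4 bond order of 2.47 and an N3-O8 bond order of 1.24. C7-C1 has made 41% of its change in bond order, and O8-C4 has made 19% of its change in bond order. On average the two forming bonds stand at 30% of their change in bond order. The blind forecast that the transition state would be early holds: this is an early transition state.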